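`C[N:9]=[CH2:5].C[O:4][CH2:11]C>>C[N:9]([CH2:5][O:4]C)[CH2:11]C` is the first reaction. Its imine `[CH2:5]=[N:9]C` supplies N9, a nitrogen that bears a methyl group, and C5, a methylene carbon joined to N9 by a double bond. Its ether `C[CH2:11][O:4]C` supplies O4, an oxygen that bears a methyl group, and C11, the methylene carbon of an ethyl group on O4.

`N=[C:8]=[N:1]C(N)O.C[CH3:2]>>[H]/N=[C:8](/[NH:1]C(N)O)[CH2:2]C` is the second reaction. Its carbodiimide `N=[C:8]=[N:1]C(N)O` supplies C8, a carbon with two double bonds, one to N1 and one to an unlabelled nitrogen that carries a hydrogen. N1 bears a carbon that holds a hydrogen, an amino group and a hydroxyl group. Ethane, `C[CH3:2]`, supplies C2, one of its two carbons, and H2, a hydrogen on C2.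

The first reaction ends in `C[CH2:11][N:9](C)[CH2:5][O:4]C`. C11-O4 breaks, and the ethyl group parts from the oxygen that held it. C11-N9 forms, which puts that ethyl group on the nitrogen. O4-C5 forms, which puts the methoxy group on the methylene carbon of the imine. C5-N9 drops to a single bond.

Atom by atom, the product reads plainly. N9 carries three carbons at the end: its methyl group, C5 and C11. C5 now stands between N9 and O4, with a nitrogen on one side and an oxygen on the other. O4 keeps its methyl group and holds C5 where it held C11. Every hydrogen of this reaction sits on carbon, at the start and at the end, and none of them is labelled.

The second reaction ends in `[H]/N=[C:8](\[CH2:2]C)[NH:1]C(N)O`. C2-H2 breaks. C2-C8 forms, which makes C2 the methylene carbon of an ethyl group on C8. N1-H2 forms, and N1 now carries a hydrogen. N1-C8 drops to a single bond.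

Here too the product can be read atom by atom. C8 keeps its double bond to the unlabelled nitrogen and ends with three neighbours: that nitrogen, N1 and C2. N1 keeps the carbon with the amino and hydroxyl groups. Hydrogens in this reaction sit on carbon, on nitrogen and on oxygen, and H2 moves from carbon to nitrogen.

Both reactions can be read in one way. A carbon-nitrogen double bond takes up the two ends of a single bond that is lost, and it ends as a single bond. Two bonds form and one breaks in each reaction, and at each transition state the reacting atoms form a ring of four atoms.

What crosses the double bond is another matter. In the first reaction the lost single bond joins carbon to oxygen. In the second reaction it joins carbon to hydrogen. The nitrogen of the double bond takes up a carbon in the first reaction and a hydrogen in the second. The carbon of the double bond takes up an oxygen in the first reaction and a carbon in the second.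

The surroundings are also unlike. The first reaction holds one nitrogen and one oxygen, and all its groups are built from carbon and hydrogen around them. The second reaction holds three nitrogens and one oxygen, with an amino group and a hydroxyl group on a carbon next to the reacting atoms.

Across the named atoms of the two drawings, one or more of the bonds that form or break in the second reaction end at a hydrogen atom, in the first reaction none does; both start from two molecules and end as one; the two are paired because their electronic barriers lie within 5.0 kcal/mol, their heavy atoms within three, they share no molecule and are not of one class.

All barriers here stand at ωB97M-V/def2-TZVP on geometries from B3LYP-D3(BJ)/def2-SVP in the gas phase; each barrier is counted from the separated molecules. Zero-point and thermal terms come from a frequency calculation at B3LYP-D3(BJ)/def2-SVP, at 298.15 K.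

For the first reaction, in kcal/mol: 74.4 in electronic energy, 74.1 with zero-point energy, 73.8 as an enthalpy, 85.3 as a free energy (harmonic, 1 atm), 83.8 as a free energy (low modes after Grimme, 1 M).

For the second reaction, in kcal/mol: 72.5 in electronic energy, 70.2 with zero-point energy, 69.6 as an enthalpy, 81.0 as a free energy (harmonic, 1 atm), 79.2 as a free energy (low modes after Grimme, 1 M).

At 298.15 K a move of the standard state from 1 atm to 1 M takes 1.9 kcal/mol (RT ln 24.46) off both free-energy barriers: two molecules become one saddle point in each reaction. What is left of the last step once the standard state is set aside, +0.4 in the first reaction and +0.1 kcal/mol in the second, is the low modes' treatment after Grimme.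

In electronic energy the first reaction's barrier is the higher by 1.9 kcal/mol, in free energy (low modes after Grimme, 1 M) by 4.6 kcal/mol: the gap has grown by 2.7 kcal/mol. Zero-point energy gives +2.0, the step to enthalpy +0.3, the step to free energy +0.1 and the last step +0.3 kcal/mol to the first reaction's barrier less the second's; a plus raises the first reaction's barrier against the second's. The largest of the four parts is that of zero-point energy; among pairs of this kind (a hydrogen at the changing bonds in one reaction alone; both from two molecules to one) chosen as this one is, computed alike, in which one step leads at all, it is that step in 57 of every 100. Zero-point energy shifts the second reaction's barrier by -2.3 and the first reaction's by -0.3 kcal/mol; the lower of the two steps is the second reaction's.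

C2-H2, which breaks, sits on ethane, between one of its carbons and one of its hydrogens. As drawn, the first reaction starts with thirteen bonds to hydrogen, the second with eleven. The first reaction has thirteen modes above 2,500 cm-1 in the two separate molecules and thirteen at the saddle point; the second has eleven and ten; in both the first count equals the number of bonds to hydrogen atoms; in the second reaction one bond to hydrogen breaks, C2-H2, and one such mode is missing at the saddle point; in the first reaction none breaks and none is missing.

The modes above 2,500 cm-1 move the first reaction's barrier by +0.1 and the second's by -4.8 kcal/mol: the second reaction's part is the lower; all other modes together move the first's by -0.4 and the second's by +2.5 kcal/mol.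

In this pair, as in 67 of 100 of its kind, the lower zero-point step is that of the reaction with a hydrogen among the atoms whose bonds form or break; here every pair of the kind is counted, whichever step leads, and only the two zero-point steps are compared.

Stretches of bonds to hydrogen make up the modes above 2,500 cm-1; the second reaction's saddle point has one such stretch fewer than the two separate molecules, that of the bond to hydrogen that breaks, and that stretch's zero-point energy comes off the barrier; of the gap of 4.9 kcal/mol that the modes above 2,500 cm-1 put between the two zero-point steps, all other modes together close 2.9 kcal/mol again.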